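The aldehyde `[CH2:1]=[C:7](C)[CH2:6][C:2](C)(C)[CH:3]=O` carries two methyl groups on C2, the carbon next to the formyl carbon C3. C2 also bears the methylene carbon C6, which is bonded to C7. C7 holds a methyl group and the double bond to the terminal methylene carbon C1, and H3 is the formyl hydrogen on C3. With labels on the reacting atoms, the step is drawn as `C[C:7](=[CH2:1])[CH2:6][C:2](C)(C)[CH:3]=O>>C[C:7]([CH3:1])=[CH2:6].C[C:2](C)=[C:3]=O`. The right-hand side shows two molecules, `[CH2:6]=[C:7](C)[CH3:1]` and `C[C:2](C)=[C:3]=O`. Reading the two sides atom by atom, C3-H3 breaks and C1-H3 forms, so H3 passes from the formyl carbon to the terminal methylene carbon. C2-C6 breaks, which divides the carbon skeleton into two fragments. C2-C3 rises to a double bond, C7-C6 rises to a double bond, and C7-C1 drops to a single bond. At the saddle point the reacting atoms C1, C7, C6, C2, C3 and H3 form a ring of six atoms.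

The saddle point and the minima on both sides of it were optimised at B3LYP-D3(BJ)/def2-SVP, and every other level named here is a single point on those geometries. What does a change of level do to the barrier of this step? How high is the barrier at each level, and what reaction energy belongs to each? The level is B3LYP-D3(BJ)/def2-SVP in the gas phase and the energies are given in electronic energy, unless something else is named; a barrier is counted from the minimum at the reactant end of the path. The three other levels are taken in turn, beginning with the level that shares its basis set with the geometry's own. In electronic energy in the gas phase, the change from B3LYP-D3(BJ)/def2-SVP to B3LYP/def2-SVP//B3LYP-D3(BJ)/def2-SVP moves the barrier, counted from the minimum at the reactant end of the path, by 0.6 kcal/mol, which counts as about the same. The two remaining levels share a basis set of their own and are taken one functional after the other. In electronic energy in the gas phase, the change from B3LYP-D3(BJ)/def2-SVP to M06-2X/def2-TZVP//B3LYP-D3(BJ)/def2-SVP raises the barrier, counted from the minimum at the reactant end of the path, by 8.8 kcal/mol. For the third of these levels, in electronic energy in the gas phase, the change from B3LYP-D3(BJ)/def2-SVP to ωB97M-V/def2-TZVP//B3LYP-D3(BJ)/def2-SVP raises the barrier, counted from the minimum at the reactant end of the path, by 9.9 kcal/mol. The barriers themselves come in the same order of levels, opening with the geometry's own. With the saddle point and the minima on both sides kept as optimised at B3LYP-D3(BJ)/def2-SVP, the barrier in electronic energy above the minimum at the reactant end of the path in the gas phase comes to 63.2 kcal/mol at B3LYP-D3(BJ)/def2-SVP, 63.8 kcal/mol at B3LYP/def2-SVP, 72.0 kcal/mol at M06-2X/def2-TZVP and 73.1 kcal/mol at ωB97M-V/def2-TZVP.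

What remains is the energy of the step from one end of the path to the other, again in the same order of levels. The geometry's own level assigns the step a 15.5 kcal/mol reaction energy in electronic energy between the minima at the two ends of the path at B3LYP-D3(BJ)/def2-SVP in the gas phase. The next single point assigns it a 13.4 kcal/mol reaction energy in electronic energy between the minima at the two ends of the path at B3LYP/def2-SVP//B3LYP-D3(BJ)/def2-SVP in the gas phase. The third level in the sequence brings a 16.0 kcal/mol reaction energy in electronic energy between the minima at the two ends of the path at M06-2X/def2-TZVP//B3LYP-D3(BJ)/def2-SVP in the gas phase. The fourth brings a 17.1 kcal/mol reaction energy in electronic energy between the minima at the two ends of the path at ωB97M-V/def2-TZVP//B3LYP-D3(BJ)/def2-SVP in the gas phase.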